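What has to be known first? Only what the drawings show. The diazo compound `C[C:7](C)=[N+:6]=[N-:4]` has two methyl groups on C7, and C7 is joined to N6, which is joined to the terminal N4. The alkyne `C[C:5]#[C:8]c1ccccn1` has a methyl group on C5 and a pyridyl ring on C8, with a triple bond between these two carbons.

Which atoms can pair up? The ends of the one molecule can meet the ends of the other in two ways, and either pairing closes a ring of five atoms. Path 1 is `C[C:7](C)=[N+:6]=[N-:4].C[C:5]#[C:8]c1ccccn1>>C[C:7]1(C)[N:6]=[N:4][C:8](c2ccccn2)=[C:5]1C`. Here C7-C5 forms and N4-C8 forms, giving `C[C:5]1=[C:8](c2ccccn2)[N:4]=[N:6][C:7]1(C)C`, with the pyridyl-bearing carbon bonded to N4. Path 2 is `C[C:7](C)=[N+:6]=[N-:4].C[C:5]#[C:8]c1ccccn1>>C[C:7]1(C)[N:6]=[N:4][C:5](C)=[C:8]1c1ccccn1`. Here C7-C8 forms and N4-C5 forms, giving `C[C:5]1=[C:8](c2ccccn2)[C:7](C)(C)[N:6]=[N:4]1`, with the pyridyl-bearing carbon bonded to the carbon that holds both methyl groups. On either path C7-N6 drops to a single bond and the triple bond between C5 and C8 becomes a double bond. The drawings end there, and they cannot separate the two paths.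

What might one guess from the structures alone? The forecaster reasoned that C7 would be the electron-rich end of the diazo unit and N4 the electrophilic end. It thought that the pyridyl ring would draw the unoccupied orbital of the alkyne toward the remote carbon C5. The forecaster expected that C7 would therefore pair with C5 and N4 with C8. It argued that charge developing on C8 would spread into the ring on path 1, while on path 2 that charge would sit on C5 with no such relief. The forecaster thought that the two methyl groups on C7 would be pushed toward the pyridyl ring on path 2, whereas the methyl-bearing C5 should be a smaller partner on path 1. The forecaster expected that path 1 would have the lower barrier. It judged that the two substituents would differ too little in electronic strength for the gap to be huge.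

Any energy needs its convention stated: unless the sentence names something else, read every energy as electronic energy at ωB97M-V/def2-TZVP on geometries from B3LYP-D3(BJ)/def2-SVP in the gas phase and every barrier as measured from the separated molecules. As to the two barriers, the blind forecast that path 1 would have the lower barrier does not hold: the barrier in electronic energy above the separated molecules at ωB97M-V/def2-TZVP//B3LYP-D3(BJ)/def2-SVP in the gas phase on path 1, 13.7 kcal/mol, is higher than that on path 2, 11.4 kcal/mol. The blind forecast of 3.0 kcal/mol for the gap by which path 1 would lie below the other, both barriers taken in electronic energy above the separated molecules at ωB97M-V/def2-TZVP//B3LYP-D3(BJ)/def2-SVP in the gas phase, came out 5.3 kcal/mol too large.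

A sceptic still wants the gap stated on its own terms. In the calculation, the barrier in electronic energy above the separated molecules at ωB97M-V/def2-TZVP//B3LYP-D3(BJ)/def2-SVP in the gas phase of path 2 lies 2.3 kcal/mol below that of path 1. That settles the question of the fork: path 2 is favoured over path 1, of the paths computed.

What do the two saddle points share, and where do they part? On both paths the reacting atoms form a ring of five atoms at the transition state. A first answer lies in the forming bonds, with 2.24 Å for C7-C5 and 2.40 Å for N4-C8 at the transition state of path 1, against 2.35 Å for C7-C8 and 2.30 Å for N4-C5 at the transition state of path 2. Distances alone leave open what the electrons have done, and a second measure is needed. By bond order is meant the Wiberg bond order in the IAO basis, at B3LYP-D3(BJ)/def2-SVP. How far have the forming bonds come on each path? The mean share of their change in bond order that the two forming bonds have made at the transition state of path 1, 24%, and that at the transition state of path 2, 24%, are about the same, and the transition state is early in both paths.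

Do the two new bonds of one path keep step with each other? The synchronicity at the transition state of path 2, 0.92, is larger than that at the transition state of path 1, 0.76.

What about the products of the two paths? The reaction energy in electronic energy between the separate, relaxed molecules of the two sides at ωB97M-V/def2-TZVP//B3LYP-D3(BJ)/def2-SVP in the gas phase on path 2, -61.9 kcal/mol, is higher than that on path 1, -63.0 kcal/mol.

A careful reader will want a second set of barriers beside the first, from the functional that supplied the geometries. The barrier in electronic energy above the separated molecules at B3LYP-D3(BJ)/def2-SVP in the gas phase on path 1, 11.0 kcal/mol, is higher than that on path 2, 7.4 kcal/mol.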